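Take the two partners as a chemist draws them. The first is `O=C1CC/[N+:1](=[CH:6]/c2ccccc2)[N-:5]1`. Its core is a five-membered ring made of a carbonyl group, two methylene groups and two nitrogens joined to each other. N5 carries the negative charge and sits right next to the ring's carbonyl carbon. N1 carries the positive charge and is attached to a ring methylene group. Outside the ring, N1 is double bonded to C6, and C6 carries one hydrogen and a phenyl group. The second partner is `C[CH:2]=[O:3]`, a small aldehyde: C2 holds a methyl group and a hydrogen, and it is double bonded to O3.

Set side by side, the whole change reads `O=C1CC/[N+:1](=[CH:6]/c2ccccc2)[N-:5]1.C[CH:2]=[O:3]>>C[C@@H:2]1[N:5]2C(=O)CC[N:1]2[C@H:6](c2ccccc2)[O:3]1`. As drawn, from left to right, this step is a 1,3-dipolar cycloaddition of an azomethine imine to a carbonyl group.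

Two bonds form, C6-O3 and N5-C2. The drawing asks for two more changes: C6-N1 drops to a single bond, and O3-C2 drops to a single bond. The negative nitrogen ends up bonded to the aldehyde carbon, and the aldehyde oxygen to the carbon that bears the phenyl group. That closes a new ring through N1, N5, C2, O3 and C6, fused to the old ring at the nitrogen pair, and both formal charges are gone from the drawing. C2 and C6 each end up with four different groups. In the calculation the transition state is exo: the methyl group on C2 points away from N1, the middle atom of the dipole.

For the path itself, the level is B3LYP-D3(BJ)/def2-SVP in the gas phase, the energies are given in electronic energy and a barrier is counted from the complex of the two partners, unless something else is named. Throughout, bond orders are Wiberg bond orders in the IAO basis and charges are IAO charges.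

The atoms to watch are C6 and O3 on one side, N5 and C2 on the other. 23% into the stretch of the path in which the bonds change, the electronic energy at B3LYP-D3(BJ)/def2-SVP in the gas phase stands at 10.1 kcal/mol above the complex of the two partners; C6-O3 is 2.36 Å long (bond order 0.08), N5-C2 is 2.27 Å long (0.17).

Where does the transition state for forming C6-O3 and N5-C2 lie? The transition state is reached at 57% of the stretch of the path in which the bonds change. How high is the barrier to forming these two bonds, C6-O3 and N5-C2? The calculation puts the top of the climb at an 18.3 kcal/mol barrier in electronic energy above the complex of the two partners at B3LYP-D3(BJ)/def2-SVP in the gas phase. Right beside it stands a 16.2 kcal/mol barrier in electronic energy above the complex of the two partners at ωB97M-V/def2-TZVP//B3LYP-D3(BJ)/def2-SVP in the gas phase. How far have C6-O3 and N5-C2 come at that point? At the transition state the two forming bonds stand, on average, at 44% of their change in bond order; under 40% counts as early and over 60% as late, so it is central; the per cent of the stretch measures something else, the place on the way. Along the path the bonds change in one stage.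

Beyond the transition state, the atoms to watch are again C6, O3, N5 and C2. 74% into the stretch of the path in which the bonds change, the electronic energy at B3LYP-D3(BJ)/def2-SVP in the gas phase stands at 13.2 kcal/mol above the complex of the two partners; C6-O3 is 1.79 Å long (bond order 0.59), N5-C2 is 1.69 Å long (0.74). The point at 74% of that stretch is not the path's end: its energy stands 20.1 kcal/mol above the minimum at the product end of the path. The step as a whole comes out at a -6.9 kcal/mol reaction energy in electronic energy between the minima at the two ends of the path at B3LYP-D3(BJ)/def2-SVP in the gas phase. On the same geometries the more reliable ωB97M-V/def2-TZVP gives this step a reaction energy of -14.6 kcal/mol.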